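`C/[C:2](C[C@H:1](O)[CH:4]=O)=[CH:5]\N`

Four atoms make up the ring in which the bonds change at the saddle point: C1, C2, C5 and C4. The step turns `C/[C:2](C[C@H:1](O)[CH:4]=O)=[CH:5]\N` into `C[C@:2]1([C@@H:5](N)[CH:4]=O)C[C@@H:1]1O`.

What do the drawn structures say about these four atoms? In the reactant C1 bears the hydroxyl group and the aldehyde carbon C4. C2 bears the methyl group and is joined by a double bond to C5, the carbon with the amino group. A methylene group links C1 and C2.

Which bonds must change? C1-C2 forms, and with the methylene group between the two atoms a ring of three carbons closes in the product. C1-C4 breaks and C4-C5 forms, so the aldehyde group passes from C1 to C5. C2-C5 drops to a single bond.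

How are the energies of this step counted? For all that comes next, the level is B3LYP-D3(BJ)/def2-SVP in the gas phase and the energies are given in electronic energy, unless something else is named; a barrier is counted from the minimum at the reactant end of the path. The structures of the saddle point and of the minima on both sides were optimised there, and every other level is a single point on those structures.

How high is the barrier, and what does each level make of it? In the calculation, keeping the structures of the saddle point and of the minima on both sides as B3LYP-D3(BJ)/def2-SVP gave them, the barrier in electronic energy above the minimum at the reactant end of the path in the gas phase is 60.8 kcal/mol at B3LYP-D3(BJ)/def2-SVP, 62.7 kcal/mol at B3LYP/def2-SVP, 62.6 kcal/mol at M06-2X/def2-TZVP and 62.2 kcal/mol at ωB97M-V/def2-TZVP.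

What does the step cost or give between its two ends? The geometry's own level yields a 14.6 kcal/mol reaction energy in electronic energy between the minima at the two ends of the path at B3LYP-D3(BJ)/def2-SVP in the gas phase. Next stands a 14.9 kcal/mol reaction energy in electronic energy between the minima at the two ends of the path at B3LYP/def2-SVP//B3LYP-D3(BJ)/def2-SVP in the gas phase. The third value is a 10.7 kcal/mol reaction energy in electronic energy between the minima at the two ends of the path at M06-2X/def2-TZVP//B3LYP-D3(BJ)/def2-SVP in the gas phase. The fourth is an 11.5 kcal/mol reaction energy in electronic energy between the minima at the two ends of the path at ωB97M-V/def2-TZVP//B3LYP-D3(BJ)/def2-SVP in the gas phase.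

By how much does each of the other levels shift the barrier against the geometry's own? Taking the levels in the same order, going from B3LYP-D3(BJ)/def2-SVP to B3LYP/def2-SVP//B3LYP-D3(BJ)/def2-SVP, in electronic energy in the gas phase, raises the barrier, counted from the minimum at the reactant end of the path, by 1.8 kcal/mol. Going from B3LYP-D3(BJ)/def2-SVP to M06-2X/def2-TZVP//B3LYP-D3(BJ)/def2-SVP, in electronic energy in the gas phase, raises the barrier, counted from the minimum at the reactant end of the path, by 1.7 kcal/mol. Going from B3LYP-D3(BJ)/def2-SVP to ωB97M-V/def2-TZVP//B3LYP-D3(BJ)/def2-SVP, in electronic energy in the gas phase, raises the barrier, counted from the minimum at the reactant end of the path, by 1.4 kcal/mol.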